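In `c1cc([C:5](c2ccncc2)=[CH:4][CH2:8][N:3]=[N+:1]=[N-:6])ccn1>>c1cc([C:5](c2ccncc2)([N:6]=[N+:1]=[N-:3])[CH:4]=[CH2:8])ccn1` the bond to be made is N6-C5 and the bond to be broken is N3-C8. As drawn, from left to right, this step is a [3,3]-sigmatropic shift of an allylic azide (Winstein rearrangement). The reactant carries its azide group on the methylene carbon C8: N3 is the nitrogen bonded to C8, N1 is the central nitrogen with the formal positive charge, and N6 is the terminal nitrogen with the formal negative charge. C8 is bonded to C4, a carbon bearing one hydrogen, and C4 is joined by a double bond to C5. C5 bears no hydrogen; its two other substituents are identical pyridine rings, each attached through the ring carbon opposite the ring nitrogen. The reacting atoms form an open chain running N6, N1, N3, C8, C4, C5. The new bond N6-C5 joins the two ends of this chain, and the bond N3-C8, which breaks, stands at its middle. C4-C5 drops to a single bond and C8-C4 rises to a double bond. The product is a tertiary allylic azide: C5 now bears N6 and a vinyl group made of C4 and C8, with C8 as its methylene end, and the formal negative charge of the azide group stands on the terminal nitrogen N3. With its two identical rings, C5 is no stereocentre. The geometries come from B3LYP-D3(BJ)/def2-SVP; the barriers, electronic energies in the gas phase, count from the reactant at its lowest located minimum. From B3LYP-D3(BJ)/def2-SVP to ωB97M-V/def2-TZVP this step's barrier goes from 26.6 kcal/mol to 29.3 kcal/mol: by +2.7 kcal/mol. The class's own record, 71 steps computed alike: a median move of +2.5 kcal/mol, eight of ten from +2.1 kcal/mol to +3.3 kcal/mol: this step lies inside that span. An estimate for a next step of the class computed alike: its barrier at B3LYP-D3(BJ)/def2-SVP and the class's median on top, 0.8 kcal/mol either way, for the barrier at ωB97M-V/def2-TZVP; eight of ten or more of the counted steps bear that out. If nothing is added, this step's barrier at B3LYP-D3(BJ)/def2-SVP is 2.7 kcal/mol off the one at ωB97M-V/def2-TZVP; once the median is added the distance is 0.2 kcal/mol (the sum: 29.1 kcal/mol): within the allowance. This step is one of the 71 steps counted.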